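`Br[C:4]#[N+:5][O-:7].C/[N:3]=[CH:9]/CC(F)(F)F>>C[N:3]1[C:4](Br)=[N:5][O:7][C@@H:9]1CC(F)(F)F`

`[CH:4]#[N+:5][O-:7].C/[N:3]=[CH:9]/CC(F)(F)F>>C[N:3]1[CH:4]=[N:5][O:7][C@@H:9]1CC(F)(F)F`

The two reactions drawn here belong to one class: read from left to right, each is a 1,3-dipolar cycloaddition of a nitrile oxide to an imine.

Same in both reactions: the imine, with a methyl group on N3, a double bond from N3 to C9, and on C9 a hydrogen and a methylene that carries a trifluoromethyl group. The nitrile oxide backbone is shared too: C4 triple-bonded to N5, N5 bonded to O7, formal plus charge on N5, formal minus charge on O7.

For the bromo member and the hydrogen member alike, two bonds form: C4-N3 and O7-C9. N3-C9 drops to a single bond, and C4-N5 is drawn as a double bond in the product where the reactant has a triple bond. No bond breaks outright in the drawing.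

One group is changed, and it sits on C4: the bromo member has a bromine atom there, the hydrogen member a hydrogen atom. C4 is itself an atom that takes a new bond, so the varied group stands directly on a reacting atom.

Each product is a neutral five-membered ring running N3, C4, N5, O7, C9 and back to N3. The group on C4 stays in place, and C9 is a stereocentre as drawn.

Both kinds of energy are asked on one set of geometries, optimised at B3LYP-D3(BJ)/def2-SVP, with the harmonic frequencies from there; either member's barrier starts from the separated molecules; the level and the medium stay the same throughout: B3LYP-D3(BJ)/def2-SVP, in the gas phase; no lower barrier is named where the two lie within 1.0 kcal/mol; for the free energies every molecule counts as an ideal gas at 1 atm and 298.15 K; at the saddle point the two molecules move as one: of two molecules' translation and rotation only one molecule's is left, and the free energy counts that loss where the electronic energy does not.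

For the bromo member the barrier in electronic energy is 4.6 kcal/mol, for the hydrogen member it is 9.0 kcal/mol; the gap is 4.4 kcal/mol, and the lower barrier is the bromo member's.

In free energy one finds a barrier of 16.4 kcal/mol for the bromo member and of 20.4 kcal/mol for the hydrogen member: the two lie 4.0 kcal/mol apart, and the bromo member has the lower barrier.

Between electronic energy and free energy the two barriers move by +11.8 kcal/mol (the bromo member) and +11.4 kcal/mol (the hydrogen member); the gap, the hydrogen member's barrier less the bromo member's, goes from +4.4 kcal/mol to +4.0 kcal/mol: a move of 0.4 kcal/mol.

With 70 pairs of 61 reactions of this class counted, a single barrier moves by a median of 13.1 kcal/mol, the gap of a pair by a median of 0.8 kcal/mol, signs left aside; eight of ten gaps keep within 1.5 kcal/mol; of the 59 pairs whose gap is called in electronic energy, the order is kept in free energy by 46, turned round by none and too close to call for 13; the count holds this pair too.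

Should a further pair of this class come up, carry the gap over from electronic energy to free energy unchanged and allow 1.5 kcal/mol, which covers eight cases of ten; the barriers themselves move at least twice as far: 13.1 kcal/mol in the median against 0.8 kcal/mol; the 1.5 kcal/mol comes from the spread of the gaps' moves and holds nothing of the error of the harmonic treatment.

Here the gap moves by 0.4 kcal/mol and so lies within the 1.5 kcal/mol that eight of ten keep; the bromo member has the lower barrier in electronic energy and in free energy alike: the order holds.

How often such an estimate holds was counted on some computed cases of the class; for further cases it may hold less often.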